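The bonds to be made and broken in `[H]/N=C/[CH:3]=[CH2:2].C=[CH:6][O:1]C>>[H]/N=C/[CH:3]([CH2:2][O:1]C)[CH:6]=C` are C6-C3, O1-C2 and C6-O1: what gap separates the barriers of this step in two kinds of calculation on one set of geometries, does the step go with its class, and what allowance does a next step of the class need? Sorted by what happens to the bonds, this step stands with steps that start from two molecules, from a public data set, recomputed alike, in which likewise a carbon-carbon bond forms, a carbon-oxygen bond forms, a carbon-oxygen bond breaks and a carbon-carbon double bond becomes a single bond. The class takes in which changing bonds share an atom and leaves out all else in a structure; in size the members go up to 10 non-hydrogen atoms. One molecule is the imine `[H]/N=C/[CH:3]=[CH2:2]`: its nitrogen bears a hydrogen, and its imine carbon bears C3, which is joined by a double bond to C2, a methylene end. The other molecule is methyl vinyl ether, `C=[CH:6][O:1]C`: C6 bears one hydrogen, a terminal methylene by a double bond, and O1, and O1 bears the methyl group. In this step C6-O1 breaks, O1-C2 forms, C6-C3 forms, and C3-C2 drops to a single bond. At the saddle point C6, C3, C2 and O1 are the reacting atoms of a ring of four atoms. In the product, `[H]/N=C/[CH:3]([CH:6]=C)[CH2:2][O:1]C`, C3 bears a hydrogen, the imine carbon, C2 and C6, with C6 now part of a vinyl group. C2 is a methylene carbon that bears O1. Both barriers are electronic energies in the gas phase, counted from the separated molecules, on geometries from B3LYP-D3(BJ)/def2-SVP. From B3LYP-D3(BJ)/def2-SVP to ωB97M-V/def2-TZVP this step's barrier goes from 57.3 kcal/mol to 61.4 kcal/mol: by +4.1 kcal/mol. Among the 179 steps of its class computed alike the median move is +5.3 kcal/mol; between +2.7 kcal/mol and +9.2 kcal/mol lie eight of ten: this step lies inside that span. The barrier at ωB97M-V/def2-TZVP of a next step computed alike is estimated by its barrier at B3LYP-D3(BJ)/def2-SVP with the class's median added, give or take 3.9 kcal/mol: it held in eight of ten or more of these steps. If nothing is added, this step's barrier at B3LYP-D3(BJ)/def2-SVP is 4.1 kcal/mol off the one at ωB97M-V/def2-TZVP; once the median is added the distance is 1.2 kcal/mol (the sum: 62.6 kcal/mol): within the allowance. This step is itself among the 179 steps counted.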